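`O=c1nc(/[N:2]=[CH:4]\[N:5]2[CH2:1][CH2:3][O:8][CH2:6][CH2:7]2)ccn1[C@@H]1CC[C@H](CO)O1`

The molecule holds a pyrimidinone ring at its centre, with an oxolane ring on one side and a morpholine ring on the other. The ring nitrogen beside the carbonyl carbon of the pyrimidinone bonds to an oxolane carbon next to the oxolane oxygen, and the other carbon next to that oxygen carries a hydroxymethyl group. A pyrimidinone carbon bonded to the other ring nitrogen bears N2, which is double-bonded to C4, and C4 carries a hydrogen and bonds to N5, the morpholine nitrogen.

`O=c1nc(/[N:2]=[CH:4]\[N:5]2[CH2:1][CH2:3][O:8][CH2:6][CH2:7]2)ccn1[C@@H]1CC[C@H](CO)O1`

The moving part is the whole morpholine ring, C1-C3-O8-C6-C7-N5. No bond forms or breaks: this is a morpholine ring leaving its chair. This answer sets out a forecast from the drawing alone and then turns to the calculation. The neural network potential OrbMol v2 provided energies and coordinates.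

The forecaster took N5 to be unlike an ordinary amine centre, with its lone pair delocalised into the formamidine unit N2-C4 and that unit pulled on by the electron-poor pyrimidinone ring. N5 was therefore judged almost planar, a feature the motion had to preserve, and one that already set the ring partway along the path and eased torsional strain around the bonds to C1 and C7. O8 carries no hydrogens, so eclipsing around C3-O8 and C6-O8 was thought to cost less than in an all-carbon ring, and both heteroatoms were expected to bring the barrier and the twist-boat energy somewhat below those of cyclohexane. The short carbon-oxygen bonds tightened one end of the ring, while the torsions about C1-C3 and C6-C7 had to pass near eclipsing, and those two were taken to supply most of the barrier. The substituent looked small at its point of attachment, with only a hydrogen on C4 and N2 pointing away, which promised little steric relief from twisting. The oxolane and pyrimidinone rings were remote and were treated as spectators, apart from a possible small loss of conjugation at N5. The forecast ended with one figure for the barrier and another for the twist-boat above the chair.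

The potential imitates ωB97M-V with def2-TZVPD. A chair lies at the start and a twist-boat at the end. The path can be followed through the ring and then through N5. The total pucker of the ring moves from 0.54 Å through 0.59 Å in the transition structure to 0.74 Å. The total of the bond angles around N5 moves from about 360° through 359° at the saddle point to about 360°. The tilt about C4-N5, counted from flat, is about 5° in the transition state. The zero is the first minimum, in gas-phase electronic energy. The path crosses a saddle point 8.7 kcal/mol above the start. One starting conformer underlies the barrier. The guess for the barrier, 10.0 kcal/mol, was 1.3 kcal/mol too high. The end lies 4.0 kcal/mol above the start. For end minus start the guess stood at 6.0 kcal/mol, 2.0 kcal/mol too high. The twist-boat then needs 4.7 kcal/mol for the reverse step. The step ends before the opposite chair, which was left out.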